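Two substituents stand on the ring carbons of the reactant in `C[Si](C)(C)O[C:6]1=[CH:7][CH2:4][N:3]=[N:5][C@H:2]1C>>C[Si](C)(C)O/[C:6](=[CH:2]/C)[CH:7]=[CH2:4].[N:5]#[N:3]`: a trimethylsilyloxy group on C6 and a methyl group on C2. C2 is bonded to N5 and to C6, so the methyl group stands directly on a carbon that holds a nitrogen, and the trimethylsilyloxy group stands on the neighbouring carbon. C4, the other carbon bonded to the nitrogen pair, is a methylene carbon and carries no substituent. Its neighbour C7 bears one hydrogen and is joined to C6 by a double bond, and N3 and N5 are also joined by a double bond. Counted around, the ring of `C[C@@H:2]1[N:5]=[N:3][CH2:4][CH:7]=[C:6]1O[Si](C)(C)C` has six atoms, four carbons and two nitrogens. The ring order is C2, C6, C7, C4, N3, N5, so C2 and C4 each stand between the carbon-carbon double bond and the nitrogen-nitrogen double bond.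

As drawn, from left to right, this step is a retro-Diels-Alder loss of dinitrogen from a 3,6-dihydropyridazine to a diene.

Two bonds must break, C2-N5 and C4-N3, and the nitrogen pair leaves as `[N:5]#[N:3]`. N3-N5 goes from a double to a triple bond in that molecule. The four ring carbons that remain make up the chain of the diene `[CH2:4]=[CH:7]/[C:6](=[CH:2]\C)O[Si](C)(C)C`. C2-C6 rises to a double bond and C7-C4 rises to a double bond, while C6-C7 drops to a single bond. The trimethylsilyloxy group stays on C6 and the methyl group stays on C2, now at one end of that diene.

Four things stay open. Where along the path does the transition state lie? How high is the barrier? Do C2-N5 and C4-N3 change together, or one after the other? And in how many stages does the path run? Answering them means walking along the path, with energies and bond orders in hand. Unless something else is named, an energy here is an electronic energy at B3LYP-D3(BJ)/def2-SVP in the gas phase, and a barrier is counted from the minimum at the reactant end of the path. Bond orders are Wiberg bond orders in the IAO basis.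

The distances to look at are those of the two ring bonds to nitrogen, C2-N5 and C4-N3. 4% into the stretch of the path in which the bonds change, the electronic energy at B3LYP-D3(BJ)/def2-SVP in the gas phase stands at 4.5 kcal/mol above the minimum at the reactant end of the path; C2-N5 is 1.59 Å long (bond order 0.87), C4-N3 is 1.55 Å long (0.91). The next place to look at is the saddle point of the profile, and the same two bonds are again the ones to read. 32% into that stretch the energy stands at 13.2 kcal/mol; C2-N5 is 1.88 Å long (bond order 0.55), C4-N3 is 1.83 Å long (0.58). At 32% of that stretch the path is not yet at its end: the energy there lies 44.7 kcal/mol above the minimum at the product end of the path. The step has a reaction energy in electronic energy between the minima at the two ends of the path at B3LYP-D3(BJ)/def2-SVP in the gas phase that comes to -31.5 kcal/mol.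

Where, then, does the transition state lie? The transition state lies at 32% of the stretch of the path in which the bonds change, and judged by how far the bond changes have come, the transition state is central. How high is the barrier? The step has a barrier in electronic energy above the minimum at the reactant end of the path at B3LYP-D3(BJ)/def2-SVP in the gas phase that comes to 13.2 kcal/mol. Beside it stands a barrier in electronic energy above the minimum at the reactant end of the path at ωB97M-V/def2-TZVP//B3LYP-D3(BJ)/def2-SVP in the gas phase that comes to 17.3 kcal/mol.

And the two ring bonds to nitrogen, do they move as a pair? Along the path C2-N5 and C4-N3 change together. At the transition state, C2-N5 and C4-N3 are about equally far along. C2-N5 reaches half of its change at 37% of the stretch of the path in which the bonds change, and C4-N3 reaches half of its change at 38% of that stretch. The last of the open questions is the number of stages, and the path has a single stage.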